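Let us start with what is drawn. The diene `CC/[CH:4]=[CH:6]\[CH:7]=[CH2:2]` has a bare methylene end at C2 and an ethyl group on its other end, C4, and that ethyl group stands cis across C4 and C6. The partner `[CH2:8]=[CH2:5]` carries only hydrogens. To reach the ring in `CC[C@@H:4]1[CH:6]=[CH:7][CH2:2][CH2:8][CH2:5]1`, C2-C8 forms and C4-C5 forms. C7-C6 rises to a double bond, while C2-C7 drops to a single bond, C6-C4 drops to a single bond and C8-C5 drops to a single bond. The reacting atoms close a ring of six atoms at the transition state.

How high would we put the climb from the drawing alone? The forecaster reasoned that neither partner has a group that would help the other along, beyond weak donation from the ethyl group. It thought that the ethyl group would also get in the way of the approaching carbon, and that its cis placement would push the climb above that of the unsubstituted parent pair. For the reaction energy, the forecaster argued that trading two pi bonds for two sigma bonds should release much energy, and that lost conjugation would take some of it back.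

Before any energy goes on the board, the convention: the level is ωB97M-V/def2-TZVP//B3LYP-D3(BJ)/def2-SVP in the gas phase and the energies are given in electronic energy, unless something else is named; a barrier is counted from the separated molecules. For the saddle point we then write a 26.7 kcal/mol barrier in electronic energy above the separated molecules at ωB97M-V/def2-TZVP//B3LYP-D3(BJ)/def2-SVP in the gas phase. The blind forecast of 27.0 kcal/mol for the barrier in electronic energy above the separated molecules at ωB97M-V/def2-TZVP//B3LYP-D3(BJ)/def2-SVP in the gas phase came out 0.3 kcal/mol too high, which counts as a hit. On the far side of the step stands a reaction energy of -47.4 kcal/mol in electronic energy between the separate, relaxed molecules of the two sides at ωB97M-V/def2-TZVP//B3LYP-D3(BJ)/def2-SVP in the gas phase. As for that quantity, the blind forecast of -41.0 kcal/mol for the reaction energy in electronic energy between the separate, relaxed molecules of the two sides at ωB97M-V/def2-TZVP//B3LYP-D3(BJ)/def2-SVP in the gas phase came out 6.4 kcal/mol too high.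

Now, from where do we count? The two partners can form a complex, and from there the calculation finds a 26.8 kcal/mol barrier in electronic energy above the complex of the two partners at ωB97M-V/def2-TZVP//B3LYP-D3(BJ)/def2-SVP in the gas phase. At the level of the geometry itself, the barrier in electronic energy at B3LYP-D3(BJ)/def2-SVP in the gas phase counted from the complex of the two partners and that counted from the separated molecules lie 0.6 kcal/mol apart, which counts as about the same. One caution: in a basis of this size each partner borrows the other's basis functions once the two are close, which lowers the complex and the transition state by a few kcal/mol against the separated molecules (basis-set superposition).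

Next we keep the geometries and change the level: with the saddle point and the minima on both sides kept as optimised at B3LYP-D3(BJ)/def2-SVP, the barrier in electronic energy above the separated molecules in the gas phase comes to 21.1 kcal/mol at B3LYP-D3(BJ)/def2-SVP, 24.1 kcal/mol at B3LYP-D3(BJ)/def2-TZVP, 25.3 kcal/mol at M06-2X/def2-TZVP, 19.3 kcal/mol at PBE0-D3(BJ)/def2-SVP and 26.7 kcal/mol at ωB97M-V/def2-TZVP. Against the geometry's own level, in electronic energy in the gas phase, the change from B3LYP-D3(BJ)/def2-SVP to B3LYP-D3(BJ)/def2-TZVP//B3LYP-D3(BJ)/def2-SVP raises the barrier, counted from the separated molecules, by 3.0 kcal/mol. With another functional, in electronic energy in the gas phase, the change from B3LYP-D3(BJ)/def2-SVP to M06-2X/def2-TZVP//B3LYP-D3(BJ)/def2-SVP raises the barrier, counted from the separated molecules, by 4.2 kcal/mol. In the small basis, in electronic energy in the gas phase, the change from B3LYP-D3(BJ)/def2-SVP to PBE0-D3(BJ)/def2-SVP//B3LYP-D3(BJ)/def2-SVP lowers the barrier, counted from the separated molecules, by 1.8 kcal/mol.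

The medium comes at the end. Going from the gas phase to the SMD (solvation model based on density) continuum model of toluene at B3LYP-D3(BJ)/def2-SVP, in electronic energy, moves the barrier, counted from the separated molecules, by 0.1 kcal/mol, which counts as about the same. Going from the gas phase to the SMD (solvation model based on density) continuum model of acetonitrile at B3LYP-D3(BJ)/def2-SVP, in electronic energy, moves the barrier, counted from the separated molecules, by 0.2 kcal/mol, which counts as about the same.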